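Which bonds have to be made and broken in `COc1cccc([S@@:1](=[O:9])[S:5][CH:4](C)C)c1>>COc1cccc([S:1][OH:9])c1.C[C:4](C)=[S:5]`?

As drawn, from left to right, this step is a syn elimination of a thiosulfinate over five centres, giving a thiocarbonyl compound and a sulfenic acid.

H4 passes from C4 to O9: H4-C4 breaks and H4-O9 forms. S5-S1 breaks in the same step, and this parts the reactant into two molecules.

What does the reactant carry at these atoms? S1 bears a carbon of a benzene ring, a double bond to O9 and a single bond to S5, and it is drawn as a stereocentre. The benzene ring has a methoxy group meta to S1. C4 bears S5, H4 and two methyl groups, an isopropyl group on sulfur.

What do the products look like? In the sulfenic acid, S1-O9 drops to a single bond, and O9 carries the former H4 as a hydroxyl group. S1 now has two neighbours, the ring carbon and O9, and no stereocentre is drawn there. In the thiocarbonyl compound, C4-S5 rises to a double bond.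

How are the reacting atoms arranged at the saddle point? H4, C4, S5, S1 and O9 form a ring of five atoms.

A solvent model enters by single points alone, on the geometries optimised in the gas phase; barriers are told in electronic energy, at B3LYP-D3(BJ)/def2-SVP; the zero of every barrier is the reactant at its lowest located minimum.

In the gas phase this step's barrier is 18.1 kcal/mol; in a conductor-like polarizable continuum model of toluene it is 18.3 kcal/mol, a shift of +0.2 kcal/mol with the change of medium.

With 96 steps of this class counted, the shift of the barrier has +0.5 kcal/mol as its median and +0.1 kcal/mol to +0.8 kcal/mol as the span of eight in ten; this step, itself not counted, lies within that span.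

Where a further step of this class comes in, the barrier in the gas phase plus 0.5 kcal/mol serves as the estimate of the one in the conductor-like model of toluene; the margin that goes with the estimate is 0.4 kcal/mol, the farthest that the span runs from its median; the margin speaks of the shift alone and leaves open whether the continuum model is right; more than half of the median shift is margin here (0.4 kcal/mol of 0.5 kcal/mol): the direction carries to a further step, the size much less so.

Taking this step as the case, 18.1 kcal/mol plus 0.5 kcal/mol is 18.6 kcal/mol; in the conductor-like model of toluene the calculation finds 18.3 kcal/mol; the gap, 0.3 kcal/mol, lies inside the margin; without the 0.5 kcal/mol of the rule the gap is 0.2 kcal/mol, the smaller of the two: here the 0.5 kcal/mol takes the estimate further off. The def2-SVP basis is too small for the bonds of oxidised sulfur. This step's gas-phase barrier is better taken from ωB97M-V/def2-TZVP, which on the same geometries gives 30.5 kcal/mol.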